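The 4-fluorophenyl member: `Fc1ccc([CH2:9]/[CH:6]=[CH:1]\[CH:5]=[CH:2]/[CH:4]=[CH2:7])cc1>>Fc1ccc(/[CH:9]=[CH:6]/[CH:1]=[CH:5]\[CH:2]=[CH:4]/[CH3:7])cc1`. The carbamoyl member: `NC(=O)[CH2:9]/[CH:6]=[CH:1]\[CH:5]=[CH:2]/[CH:4]=[CH2:7]>>NC(=O)/[CH:9]=[CH:6]/[CH:1]=[CH:5]\[CH:2]=[CH:4]/[CH3:7]`. The two reactions shown share their class: either one, taken from left to right as drawn, is a [1,7]-sigmatropic hydrogen shift.

Same in both: an open chain of seven carbons, running C9, C6, C1, C5, C2, C4, C7, and the same bond changes along it. Left-hand side, for the 4-fluorophenyl member and the carbamoyl member alike: C9 is a saturated carbon holding H9, and C7 is a methylene end. Right-hand side: the former H9 sits on C7, which is now a methyl end, and C9 is an alkene carbon that keeps one hydrogen. New on the right is the bond H9-C7; gone from the left is the bond H9-C9. Along the chain, C9-C6, C1-C5 and C2-C4 each rise to a double bond, while C6-C1, C5-C2 and C4-C7 each drop to a single bond. The one group changed is the substituent on C9: a 4-fluorophenyl ring in the 4-fluorophenyl member, a carbamoyl group in the carbamoyl member. On both sides of each reaction it stands directly on C9, an atom whose bonds change, at the opposite end of the chain from C7.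

The same structures, those optimised in the gas phase, are used in both media; neither the kind of energy nor the level changes: each number is an electronic reaction energy at B3LYP-D3(BJ)/def2-SVP; lower means more negative or less positive, and a lower member is named only where the two differ by more than 1.0 kcal/mol; both reaction energies are defined alike: the difference between the reactant and the product, each at its lowest located minimum, with the left-hand side subtracted. In the gas phase the reaction energy of the 4-fluorophenyl member is -7.8 kcal/mol and that of the carbamoyl member -5.1 kcal/mol: the 4-fluorophenyl member is lower in reaction energy by 2.7 kcal/mol. In a conductor-like polarizable continuum model of acetonitrile, -8.0 kcal/mol is computed as the reaction energy of the 4-fluorophenyl member, -6.1 kcal/mol as that of the carbamoyl member; the difference comes to 1.9 kcal/mol, and the lower value belongs to the 4-fluorophenyl member. Subtracting the 4-fluorophenyl member's reaction energy from the carbamoyl member's gives the energy of a formal exchange: the carbamoyl member's reaction forwards, the 4-fluorophenyl member's backwards. The step from the gas phase to the conductor-like model of acetonitrile changes the reaction energy of the 4-fluorophenyl member by -0.2 kcal/mol and that of the carbamoyl member by -1.0 kcal/mol; the difference between the two changes by 0.8 kcal/mol, from +2.7 kcal/mol to +1.9 kcal/mol. For this class the count runs over 140 pairs, which draw on 63 reactions: by size, reaction energies shift by 0.2 kcal/mol in the median and differences change by 0.2 kcal/mol; eight in ten differences change by no more than 0.6 kcal/mol; 90 pairs can be ranked in the gas phase, and in the conductor-like model of acetonitrile the ranking is unchanged in 87, reversed in none and lost, as too close, in 3; this pair was itself counted. In the case of one more pair from this class, take the difference in the conductor-like model of acetonitrile to be its value in the gas phase: within 0.6 kcal/mol of that value eight times out of ten; the ranking is kept in 87 of 90 ranked pairs; in this class one reaction energy alone shifts no more than a difference changes: 0.2 kcal/mol against 0.2 kcal/mol in the median; agreement between the two settings is counted; the accuracy of the continuum model is a separate matter. This pair's own difference changes by 0.8 kcal/mol between the two settings, outside the rule's 0.6 kcal/mol; in the gas phase as in the conductor-like model of acetonitrile, the lower reaction energy belongs to the 4-fluorophenyl member.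

How often such an estimate holds was counted on some computed cases of the class; for further cases it may hold less often.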